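Both reactions take the same aldehyde, `COC(C=O)OC`, and the same conjugated carbon chain, and in both a six-membered ring closes through the carbonyl group of that aldehyde. For the methyl member the reaction is drawn as `C/[CH:8]=[CH:7]/[CH:1]=[CH2:5].COC(OC)[CH:2]=[O:9]>>COC(OC)[C@@H:2]1[CH2:5][CH:1]=[CH:7][C@@H:8](C)[O:9]1`. The methylene end C5 bonds to the aldehyde carbon C2, and C8, at the opposite end of the diene, bonds to the carbonyl oxygen O9. Two bonds form, C5-C2 and C8-O9. In the drawn product, C1-C7 rises to a double bond, C5-C1 and C7-C8 drop to single bonds, and C2-O9 drops to a single bond. The dimethoxymethyl group stays on C2.

One thing differs: the group on C8. It is methyl in `[CH2:5]=[CH:1]/[CH:7]=[CH:8]/C` and methylthio in `[CH2:5]=[CH:1]/[CH:7]=[CH:8]/SC`. C8 is itself an atom that gains a bond, to O9, and the new group sits directly on it. What does this change do to the barrier? Does C8-O9, at the changed atom, respond alone, or does C5-C2 at the opposite end of the diene respond too? What charge sits on C8 at the transition state, and where does each reaction end?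

What follows is electronic energy at ωB97M-V/def2-TZVP on geometries from B3LYP-D3(BJ)/def2-SVP in the gas phase, with each barrier counted from the separated molecules, wherever nothing else is named. In the calculation, going from the methylthio member to the methyl member raises the barrier in electronic energy above the separated molecules at ωB97M-V/def2-TZVP//B3LYP-D3(BJ)/def2-SVP in the gas phase by 3.0 kcal/mol, from 16.0 kcal/mol to 19.0 kcal/mol.

Now the transition states of the two members. The bond orders are of Wiberg's kind, in the IAO basis and the charges are IAO charges, at B3LYP-D3(BJ)/def2-SVP. The group stands on C8. The next bond to ask about is C8-O9. In the optimised structures, C8-O9 at the transition state of the methylthio member, 2.17 Å, is longer than that bond at the transition state of the methyl member, 2.07 Å. What of the other new bond, at the opposite end of the diene? C5-C2 at the transition state of the methyl member, 2.06 Å, is longer than that bond at the transition state of the methylthio member, 1.99 Å. Inside one structure the two bonds can also be set side by side, and at the transition state of the methylthio member, C8-O9 is less advanced than C5-C2. As for the place on the path, the transition state is early in both members.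

The atoms of the forming carbon-oxygen bond carry charge as well. On the carbon that bears the changed group, the charge on C8 at the transition state of the methyl member, 0.03 e, is more positive than that at the transition state of the methylthio member, -0.13 e. On its partner in the new bond, the charge on O9 at the transition state of the methyl member, -0.46 e, is more positive than that at the transition state of the methylthio member, -0.49 e. For the atoms of the new carbon-carbon bond, the two members are about the same in the charge on C5 and the charge on C2, all at the transition state.

Where does each reaction end? Both close the ring, and the reaction energy in electronic energy between the separate, relaxed molecules of the two sides at ωB97M-V/def2-TZVP//B3LYP-D3(BJ)/def2-SVP in the gas phase for the methylthio member, -33.8 kcal/mol, is lower than that for the methyl member, -31.3 kcal/mol. A further look at the barriers comes from the method used for the geometries: the barrier in electronic energy above the separated molecules at B3LYP-D3(BJ)/def2-SVP in the gas phase for the methylthio member, 9.4 kcal/mol, is lower than that for the methyl member, 12.7 kcal/mol.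

Does the barrier go along with the C8-O9 distance at the transition state?

In this pair the lower barrier in electronic energy above the separated molecules at ωB97M-V/def2-TZVP//B3LYP-D3(BJ)/def2-SVP in the gas phase goes with the longer C8-O9 distance at the transition state.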